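Take nothing on trust, the drawing included. Start at the reactant end of the path, where every bond still stands as drawn: `CC(C)(C)[C:6]#[CH:2].C1CO[BH:9]O1>>CC(C)(C)/[CH:6]=[CH:2]/[B:9]1OCCO1`. The step drawn here, read from left to right, is a hydroboration of an alkyne by a free monomeric borane, boron and hydrogen adding to one side over four centres.

Read the left side atom by atom. C6 carries the tert-butyl group and is joined by a triple bond to C2, the terminal carbon, which bears its own hydrogen. B9 bears H9 and two oxygen atoms. The ring of the borane holds five atoms, two of them oxygen. Now the right side. C2 is bonded to B9, C6 is bonded to the former H9, and H9 has left B9. C2-C6 is drawn triple on the left and double on the right. Two bonds form, C2-B9 and C6-H9, and one breaks, B9-H9. The tert-butyl group and the oxygen atoms of the ring keep their bonds as drawn, so the drawing points at four atoms: C2, C6, B9 and H9. A drawing is a claim about the two ends of a path. For the way between them the calculation has to speak, and its terms come first.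

The level is B3LYP-D3(BJ)/def2-SVP in the gas phase, the energies are given in electronic energy and a barrier is counted from the complex of the two partners, unless something else is named. Bond orders are Wiberg bond orders in the IAO basis.

Test the drawing on those four atoms. What distances separate C2 from B9, and H9 from C6 and from B9, on the way up? The point at 26% of the stretch of the path in which the bonds change has an electronic energy at B3LYP-D3(BJ)/def2-SVP in the gas phase of 28.7 kcal/mol above the complex of the two partners, with 1.99 Å for C2-B9 (bond order 0.31), 2.10 Å for C6-H9 (0.01), 1.22 Å for B9-H9 (0.87).

A barrier is worth little to a sceptic until it has a place. Where does the transition state lie? 41% of the stretch of the path in which the bonds change lies before the transition state. And how high does it stand? The calculation puts it at a barrier of 35.7 kcal/mol in electronic energy above the complex of the two partners at B3LYP-D3(BJ)/def2-SVP in the gas phase, and beside it stands a barrier of 35.2 kcal/mol in electronic energy above the complex of the two partners at ωB97M-V/def2-TZVP//B3LYP-D3(BJ)/def2-SVP in the gas phase. By what measure is such a transition state called early or late? Early or late is judged here by the bond orders: on average the three forming and breaking bonds have come 34% of their way at the transition state (early under 40%, late over 60%), which makes it early; the place on the way, in per cent of the stretch, is a second measure.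

Back to H9, the atom that has to change partners. Which holds it at a point past the transition state, B9 or C6? The point at 76% of the stretch of the path in which the bonds change has an electronic energy at B3LYP-D3(BJ)/def2-SVP in the gas phase of 1.6 kcal/mol above the complex of the two partners, with 1.53 Å for C2-B9 (bond order 0.93), 1.12 Å for C6-H9 (0.82), 1.75 Å for B9-H9 (0.10). From the point at 76% of that stretch the energy has 47.6 kcal/mol yet to fall to the minimum at the product end of the path. The path as a whole has a reaction energy that comes to -46.0 kcal/mol in electronic energy between the minima at the two ends of the path at B3LYP-D3(BJ)/def2-SVP in the gas phase.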